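`CN(C)C(=O)[C:9]1=[CH:4][C@@H:7]2[CH:11]=[C:8](C)[C@H:10]1[O:3][C:6]2=O`

Which bonds have to be made and broken, starting from C7-C6 and C10-O3? Read the step as drawn: `CN(C)C(=O)[C:9]1=[CH:4][C@@H:7]2[CH:11]=[C:8](C)[C@H:10]1[O:3][C:6]2=O>>CN(C)C(=O)[c:9]1[cH:10][c:8](C)[cH:11][cH:7][cH:4]1.O=[C:6]=[O:3]`. The step drawn here, read from left to right, is a retro-Diels-Alder loss of carbon dioxide from the bicyclic adduct of a 2-pyrone and an alkyne.

You start from one molecule, `C[C:8]1=[CH:11][C@H:7]2[CH:4]=[C:9](C(=O)N(C)C)[C@@H:10]1[O:3][C:6]2=O`, and its core is a six-membered carbon ring of C9, C4, C7, C11, C8 and C10. How is that ring bridged? C7 and C10 are the bridgeheads, each with one hydrogen, and three two-atom links join them: C4 and C9, drawn with a double bond; C11 and C8, also drawn with a double bond; and O3 and C6, a lactone link. C6 carries a carbonyl oxygen and is bonded to C7, while O3 is bonded to C10.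

What stands on the other reacting atoms? C9 bears the dimethylamide group, C8 bears the methyl group, and C4 and C11 each bear one hydrogen.

Which bonds break? Two of them, C7-C6 and C10-O3, the single bonds that tie the lactone link to the bridgeheads. Both ends of the link are released, so C6 and O3 leave as one unit with the carbonyl oxygen still on C6. O3-C6 rises to a double bond.

And the carbon ring? The four ring bonds at the bridgeheads, C7-C11, C7-C4, C8-C10 and C10-C9, are drawn single in the reactant and gain double-bond character. C11-C8 and C4-C9, the two drawn double bonds, lose double-bond character.

What is new in the products? A benzene ring, `C[c:8]1[cH:11][cH:7][cH:4][c:9](C(=O)N(C)C)[cH:10]1`, with the dimethylamide group on C9 and the methyl group on C8, the two separated by C10 and its hydrogen, and a free molecule of carbon dioxide, `O=[C:6]=[O:3]`, made of C6, O3 and the carbonyl oxygen.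

Counted from the reactant at its lowest located minimum; in this class one molecule passes through the saddle point; all at B3LYP-D3(BJ)/def2-SVP, geometries and harmonic frequencies too, as an ideal gas at 298.15 K and 1 atm. A Gibbs free energy of activation adds to the electronic barrier the changes in zero-point energy, thermal enthalpy and, times minus the temperature, entropy. In electronic energy 16.4 kcal/mol, in free energy 14.5 kcal/mol: this reaction's correction comes to -1.9 kcal/mol. One molecule keeps its translation and nearly all its rotation: the entropy term alone comes to -0.3 kcal/mol. Four in five of 163 counted reactions of the class show a correction from -2.2 kcal/mol to -1.5 kcal/mol, median -1.9 kcal/mol; here it lies inside that range. Among these reactions a correction of -1.9 kcal/mol brought the electronic barrier to the one in free energy, within a margin of 0.4 kcal/mol, in at least four cases in five. 16.4 kcal/mol less 1.9 kcal/mol leaves 14.5 kcal/mol; computed: 14.5 kcal/mol; the gap, 0.0 kcal/mol, lies inside the margin.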